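`C[C:3](C)=[O+:2][O-:1].CC[SH:6]`

Two methyl groups sit on the reacting carbon C3 and an ethyl group on the reacting sulfur S6 in `C[C:3](C)=[O+:2][O-:1].CC[SH:6]>>CC[S:6][C:3](C)(C)[O:2][OH:1]`. As drawn, from left to right, this step is an addition of the S-H bond of a single thiol molecule across a carbonyl oxide, computed in the gas phase. The left side holds two molecules. In the carbonyl oxide `C[C:3](C)=[O+:2][O-:1]`, a double bond joins C3 to O2, which carries a formal positive charge, and the terminal oxygen O1 on O2 carries a formal negative charge. In the thiol `CC[SH:6]`, H6 is the hydrogen on S6. The right side holds one molecule, `CC[S:6][C:3](C)(C)[O:2][OH:1]`, in which both formal charges are gone. Two bonds form: C3-S6 links the sulfur of the thiol to the carbon of the carbonyl oxide, and O1-H6 places the hydrogen on the terminal oxygen. One bond breaks, S6-H6. C3-O2 drops to a single bond. The product's hydroperoxy group, with O2 on C3 and the former H6 on O1, stands on the same carbon as the sulfur. The level is B3LYP-D3(BJ)/def2-SVP in the gas phase, for geometries and harmonic frequencies too; the two reaction energies told here are taken between the separate, relaxed molecules of the two sides, as the product side's energy less the reactant side's; throughout this class two molecules become one; each species counts as an ideal gas at 1 atm, 298.15 K; what is called the entropy term is minus the temperature times the change of entropy: plus where entropy is lost, minus where it is gained. The electronic reaction energy of this step, -41.2 kcal/mol, becomes -24.0 kcal/mol in free energy: the correction amounts to +17.2 kcal/mol. Two molecules end as one, so free motion has turned into vibration: the entropy term alone comes to +13.3 kcal/mol; beside the entropy term stands +3.9 kcal/mol of zero-point energy and thermal enthalpy. Over all 30,148 computed steps in which two molecules become one, whatever their class, none larger than 28 non-hydrogen atoms, the middle one of the corrections is +18.1 kcal/mol; four in five stay between +16.0 kcal/mol and +19.8 kcal/mol; where no class is known, the rule by the count of molecules serves: add 18.1 kcal/mol to the electronic reaction energy and keep a margin of 2.1 kcal/mol. That count is mostly of cycloadditions, though, and a whole class of any kind can lie outside its margin, often at about 15 kcal/mol. +17.8 kcal/mol is the median correction of 92 counted steps of this one class; four in five of them lie from +17.0 kcal/mol to +19.1 kcal/mol; this step's own correction lies inside that range. The class's rule gives a further step's reaction energy in free energy as its electronic reaction energy plus 17.8 kcal/mol, and its margin is 1.3 kcal/mol, and at least four in five of the counted corrections lie that near the median; it is the correction's spread that the margin measures: how accurate the reaction energy is at this level is another matter. For this step the count of molecules alone leads to -23.1 kcal/mol, the calculation to -24.0 kcal/mol: a gap of 0.9 kcal/mol, inside the count's margin of 2.1 kcal/mol. The class's rule, worked likewise: -41.2 kcal/mol plus 17.8 kcal/mol gives -23.4 kcal/mol, and that lies 0.6 kcal/mol from the computed -24.0 kcal/mol, inside the class's margin of 1.3 kcal/mol; of the two the class's rule lands nearer.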